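`C=C[N:7]=[N+:8]=[N-:5].Fc1ccccc1[C:2]#[CH:9]`

The question is what replacing the vinyl group on N7 of the azide by an allyl group does to its cycloaddition with the fluorophenyl alkyne. For the vinyl member the reaction as drawn is `C=C[N:7]=[N+:8]=[N-:5].Fc1ccccc1[C:2]#[CH:9]>>C=C[n:7]1[n:8][n:5][c:2](-c2ccccc2F)[cH:9]1`. Two bonds form in it: N7-C9 and N5-C2. N7 is the azide nitrogen that carries the varied group, and N5 is the terminal nitrogen at the other end of the azide. C9 is the alkyne carbon that carries hydrogen, and C2 is the alkyne carbon that carries the fluorophenyl ring. The alkyne is identical in both members. In the vinyl member the double bond starts at the carbon attached directly to N7, an atom that gains a bond. In the allyl member, `C=CC[N:7]=[N+:8]=[N-:5]`, a saturated carbon stands between N7 and the double bond.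

From these structures one would expect the allyl group to behave like a simple alkyl group, with no conjugation to the azide. The forecaster reasoned that the vinyl double bond would conjugate with the azide and stabilise the separated vinyl azide. It reasoned that new bond formation at N7 would partly disrupt this conjugation. The forecaster concluded that the vinyl member should need more energy to reach the transition state, and it also judged the size of the gap.

Here the level is ωB97M-V/def2-TZVP//B3LYP-D3(BJ)/def2-SVP in the gas phase, energies are told in electronic energy and a barrier is measured from the separated molecules, save where something else is named. The blind forecast that the allyl member would have the lower barrier holds: the barrier in electronic energy above the separated molecules at ωB97M-V/def2-TZVP//B3LYP-D3(BJ)/def2-SVP in the gas phase for the allyl member, 19.6 kcal/mol, is lower than that for the vinyl member, 21.5 kcal/mol. As for the size of the gap, the blind forecast of 2.0 kcal/mol for the gap by which the allyl member would lie below the other, both barriers taken in electronic energy above the separated molecules at ωB97M-V/def2-TZVP//B3LYP-D3(BJ)/def2-SVP in the gas phase, came out 0.1 kcal/mol too large, which counts as a hit. Stated from one member to the other, the barrier in electronic energy above the separated molecules at ωB97M-V/def2-TZVP//B3LYP-D3(BJ)/def2-SVP in the gas phase of the allyl member lies 1.9 kcal/mol below that of the vinyl member.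

For the transition states, by bond order is meant the Wiberg bond order in the IAO basis, by charge the IAO charge, at B3LYP-D3(BJ)/def2-SVP. The transition state is early in both members. The varied group sits on N7. The next bond to ask about is N7-C9: N7-C9 at the transition state of the allyl member, 2.08 Å, is shorter than that bond at the transition state of the vinyl member, 2.12 Å. Then comes the bond at the other end of the azide: N5-C2 at the transition state of the vinyl member, 2.25 Å, is shorter than that bond at the transition state of the allyl member, 2.31 Å. Within the vinyl member, N7-C9 at the transition state of the vinyl member, 2.12 Å, is shorter than N5-C2, 2.25 Å, and N7-C9 and N5-C2 are about equally far along at the transition state of the vinyl member. For the allyl member, N7-C9 at the transition state of the allyl member, 2.08 Å, is shorter than N5-C2, 2.31 Å.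

Now the charges on the reacting atoms. On the nitrogen that carries the group, the charge on N7 at the transition state of the vinyl member, -0.16 e, is more positive than that at the transition state of the allyl member, -0.19 e. At the terminal nitrogen the vinyl member shows -0.13 e on N5 at the transition state of the vinyl member, and the allyl member shows -0.15 e on N5 at the transition state of the allyl member. The two members are about the same in the charge on C9 and the charge on C2, all at the transition state.

The products are `C=Cn1cc(-c2ccccc2F)nn1` and `C=CCn1cc(-c2ccccc2F)nn1`. For the end of the step, the reaction energy in electronic energy between the separate, relaxed molecules of the two sides at ωB97M-V/def2-TZVP//B3LYP-D3(BJ)/def2-SVP in the gas phase for the allyl member, -77.7 kcal/mol, is lower than that for the vinyl member, -75.0 kcal/mol. A last look goes to the barriers at the level that gave the geometries: the barrier in electronic energy above the separated molecules at B3LYP-D3(BJ)/def2-SVP in the gas phase for the allyl member, 13.3 kcal/mol, is lower than that for the vinyl member, 15.5 kcal/mol.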